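`CC[N+:7](=[CH2:2])[O-:6].COCC[C:3]#[CH:4]`

Student: What happens to the reacting atoms in this step, from one end of the path to the other?

Tutor: Let us begin with the ring of five atoms in which the bonds change: C2, N7, O6, C3 and C4. Three of them come from one molecule and two from the other, and the reaction as drawn is `CC[N+:7](=[CH2:2])[O-:6].COCC[C:3]#[CH:4]>>CC[N:7]1[CH2:2][CH:4]=[C:3](CCOC)[O:6]1`. As drawn, from left to right, this step is a 1,3-dipolar cycloaddition of a nitrone to an alkyne.

Read the nitrone, `[CH2:2]=[N+:7]([O-:6])CC`, atom by atom. N7 carries a positive formal charge and an ethyl group. It is joined to C2, a methylene end, by a double bond, and to O6, which carries a negative formal charge, by a single bond. The three atoms C2, N7 and O6 make a chain, and its two ends, C2 and O6, are the atoms that take up new bonds. The partner, `[CH:4]#[C:3]CCOC`, has a triple bond between C3 and C4. C4 carries a hydrogen, and C3 carries a chain of two methylene groups ending in a methoxy group.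

Now compare the two sides of the drawing. Two bonds form: C2-C4 and O6-C3. C2-N7 drops to a single bond, and C4-C3 drops to a double bond. The product, `CC[N:7]1[CH2:2][CH:4]=[C:3](CCOC)[O:6]1`, holds a ring of five atoms: N7 is bonded to C2 and O6, C2 to C4, C4 to C3, and C3 to O6. The ethyl group stays on N7 and the chain stays on C3.

Two atom pairs carry the story from here: C2 with C4, and O6 with C3. To follow them, fix the terms. Unless something else is named, barriers are counted from the complex of the two partners and given in electronic energy, in the gas phase, at B3LYP-D3(BJ)/def2-SVP. Bond orders are Wiberg bond orders in the IAO basis.

Look at the distance from C2 to C4 and from O6 to C3. Once 3% of the stretch of the path in which the bonds change lies behind, the electronic energy at B3LYP-D3(BJ)/def2-SVP in the gas phase has come to 7.3 kcal/mol above the complex of the two partners; C2-C4 measures 2.65 Å (bond order 0.06), O6-C3 measures 2.55 Å (0.06).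

Where on the path does the transition state lie? 38% of the stretch of the path in which the bonds change lies before the transition state.

How far have the forming bonds C2-C4 and O6-C3 come there? Early or late is judged here by the bond orders: on average the two forming bonds have come 31% of their way at the transition state (early under 40%, late over 60%), which makes it early; the place on the way, in per cent of the stretch, is a second measure. The path has a single stage.

How high is the transition state? The calculation gives a barrier of 15.6 kcal/mol above the complex of the two partners, in electronic energy at B3LYP-D3(BJ)/def2-SVP in the gas phase. Beside it stands a barrier of 18.6 kcal/mol above the complex of the two partners, in electronic energy at ωB97M-V/def2-TZVP//B3LYP-D3(BJ)/def2-SVP in the gas phase.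

Now return to C2 and C4, and to O6 and C3. Once 48% of the stretch of the path in which the bonds change lies behind, the electronic energy at B3LYP-D3(BJ)/def2-SVP in the gas phase has come to 13.9 kcal/mol above the complex of the two partners; C2-C4 measures 2.02 Å (bond order 0.53), O6-C3 measures 2.10 Å (0.39). The path goes on beyond the point at 48% of that stretch: the energy there is still 56.6 kcal/mol above the minimum at the product end of the path. Next comes a reaction energy of -42.7 kcal/mol between the minima at the two ends of the path, in electronic energy at B3LYP-D3(BJ)/def2-SVP in the gas phase.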